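I start from the drawing: `c1cc(ccc1/C=N/c1[c:1]([cH:11][c:5](C(OC)=O)[cH:10]c1)[O:9][C:6](C)([CH:3]=[CH2:4])C)/C=N/c1ccc(cc1O)C(=O)OC>>C[C:6](C)=[CH:3][CH2:4][C@@H:11]1[C:5](=[CH:10]C=C(/N=C/c2ccc(/C=N/c3c(O)cc(C(=O)OC)cc3)cc2)[C:1]1=[O:9])C(=O)OC`

The forecaster reasoned that the benzene ring would be given up for a dienone, and that this should cost energy.

The drawing shows a Claisen rearrangement of an allyl aryl ether.

Now I read the drawing for myself. O9 sits on the ring carbon C1. C11 is the ring carbon next to C1, and it carries a hydrogen. C5 is the next ring carbon, and it bears the ester group. O9 also holds C6, which has two methyl groups and the chain of C3 and C4. C4 is the methylene end. One bond forms and one breaks as drawn: C4-C11 forms, C6-O9 breaks. O9-C1 turns into a double bond. C1-C11 and C11-C5 drop to single bonds. C5-C10 turns into a double bond. In the chain, C3-C6 becomes double and C4-C3 turns into a single bond.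

Back to the forecaster. The forecaster judged that the tertiary carbon C6 would make the bond to oxygen much weaker than in a plain allyl aryl ether. It reasoned that the allyl fragment would take on cationic character as that bond stretched. It expected the methyl groups to stabilise that character. It also expected a trisubstituted double bond between C3 and C6 to help. The forecaster concluded that the barrier should lie below that of the unsubstituted parent. It expected only a small effect from the ester group on C5. The forecaster assumed that the distant half of the molecule would be a spectator. It pictured a transition state in which bond breaking would run ahead of bond formation. It expected a stretched C6-O9 and a long forming C4-C11.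

Now I turn to the calculation. The source of the energies and geometries is OrbMol v2 (a neural network potential). For what comes next, barriers start from the minimum at the start of the path, as gas-phase electronic energy, where nothing else is named.

I take the balance of the step. It comes to an 8.4 kcal/mol reaction energy between the minima at either end.

Next I want the height of the climb. I get a 32.6 kcal/mol barrier. The blind forecast of 28.0 kcal/mol for the barrier came out 4.6 kcal/mol too low. The barrier is that of a single starting conformer.

Now the bonds of the ring and the chain. GFN2-xTB provided the bond orders, of Wiberg's kind. At the saddle point the ring shows C1-C11 with a bond order of 1.20 in the transition state and C11-C5 with a bond order of 1.25. The same picture has O9-C1 with a bond order of 1.46 and C5-C10 with a bond order of 1.48. The chain shows C3-C6 with a bond order of 1.41 and C4-C3 with a bond order of 1.48. For the bonds that form and break, I read C4-C11 with a bond order of 0.33 and C6-O9 with a bond order of 0.24.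

The carbon-oxygen bond comes next. In the reactant I see C6-O9 measuring 1.46 Å in the path's first minimum. At the saddle point I see C6-O9 measuring 2.17 Å at the transition state. The guess of 2.30 Å for C6-O9 proved 0.13 Å too long.

One bond remains, the new carbon-carbon bond. The product has C4-C11 measuring 1.57 Å at the path's product end. The saddle point has C4-C11 measuring 2.18 Å in the transition structure. The forecast of 2.50 Å for C4-C11 turned out 0.32 Å too long. The potential aims to copy ωB97M-V in def2-TZVPD. A fit to DFT on steps of this kind lowered the energy of the saddle point by three tenths of a kcal/mol.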